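`C[c:8]1[n:1][n:9][n:2](-c2cccc(-c3ncco3)c2)[n:5]1`

The question is which of the bonds C8-N1, N2-N9, C8-N5 and N9-N1 have to be made and which broken in `C[c:8]1[n:1][n:9][n:2](-c2cccc(-c3ncco3)c2)[n:5]1>>C[C:8]#[N+:5][N-:2]c1cccc(-c2ncco2)c1.[N:1]#[N:9]`. The step drawn here, read from left to right, is a loss of dinitrogen from a 2,5-disubstituted tetrazole to a nitrile imine. C8-N1 and N2-N9 break, and no bond forms between atoms that were apart in the reactant. C8-N5 and N9-N1 are present on the left of the arrow and stay, each with a new bond order on the right.

The reactant `C[c:8]1[n:1][n:9][n:2](-c2cccc(-c3ncco3)c2)[n:5]1` holds a five-membered ring of one carbon and four nitrogens, read round as C8, N1, N9, N2, N5 and back to C8. Within that ring, C8 is bonded to N1 and N5, and N2 is bonded to N9 and N5. C8 bears a methyl group. N2 bears the aryl group, a six-membered benzene ring. A five-membered oxazole ring is attached to that benzene ring, with one ring carbon between its point of attachment and the carbon bonded to N2. The oxazole ring is joined through its carbon that stands between oxygen and nitrogen. N1, N9 and N5 bear no substituent, and the reactant as drawn carries no formal charges. Neither the benzene ring nor the oxazole ring takes part in the bond changes as drawn.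

The two breaking bonds open the five-membered ring at two places and give two molecules. N1 and N9 leave as dinitrogen, `[N:1]#[N:9]`, in which N9-N1 rises to a triple bond. The other product is the nitrile imine `C[C:8]#[N+:5][N-:2]c1cccc(-c2ncco2)c1`, an open chain of C8, N5 and N2: C8-N5 rises to a triple bond, N5 carries a formal positive charge, and N2 carries a formal negative charge next to its aryl group.

In this class one molecule passes through the saddle point; level, geometries and harmonic frequencies: B3LYP-D3(BJ)/def2-SVP; an ideal gas, 298.15 K, 1 atm; barriers count from the minimum at the reactant end of the path. The Gibbs free energy of activation is the electronic barrier plus the changes in zero-point energy and thermal enthalpy, plus the entropy term, which is minus the temperature times the change in entropy. The barrier goes from 38.5 kcal/mol in electronic energy to 34.1 kcal/mol in free energy: by -4.4 kcal/mol. By itself the entropy term is -1.5 kcal/mol: on one molecule's way to the saddle point, translation and nearly all rotation stay as they were. Four in five of 56 counted reactions of the class show a correction from -4.9 kcal/mol to -3.9 kcal/mol, median -4.3 kcal/mol; here it lies inside that range. What to try on a further reaction of the class: take off 4.3 kcal/mol, allow a margin of 0.6 kcal/mol; at least four cases in five stayed inside that. What the median correction gives here, 34.2 kcal/mol, misses the computed 34.1 kcal/mol by 0.1 kcal/mol: inside the margin.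

How often such an estimate holds was counted on some computed cases of the class; for further cases it may hold less often.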